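Two bonds have to form and one has to break in `CC(C)(C1CC1)[C:5]#[CH:1].C[BH:8]C>>CC(C)(C1CC1)/[CH:5]=[CH:1]/[B:8](C)C`: C1-B8 forms, C5-H8 forms, and B8-H8 breaks. The step drawn here, read from left to right, is a hydroboration of an alkyne by a free monomeric borane, boron and hydrogen adding to one side over four centres.

What are the two molecules? The alkyne `[CH:1]#[C:5]C(C)(C)C1CC1` is terminal: C1 is its end carbon and carries one hydrogen, and C5 is the inner carbon of the triple bond. The borane `C[BH:8]C` is dimethylborane: B8 carries two methyl groups and H8, which makes three bonds at boron. Neither molecule bears a formal charge.

What sits on the reacting atoms? C5 is bonded to a quaternary carbon. That quaternary carbon carries two methyl groups and a cyclopropyl ring. The ring as drawn has three carbons. C1 bears its hydrogen and no other group, and each of the two alkyne carbons has two neighbours in the drawing: C1 has its hydrogen and C5, while C5 has C1 and the quaternary carbon. At B8, the two methyl groups are the groups that H8 shares the boron with.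

Where does each atom go? H8 leaves B8 and ends on C5. B8 ends on C1. Boron therefore goes to the end carbon of the alkyne, and the hydrogen goes to the inner carbon, the one that bears the quaternary centre.

What does the product look like? The product `C[B:8](C)/[CH:1]=[CH:5]/C(C)(C)C1CC1` is an alkenylborane. C1-C5 drops from a triple to a double bond. C1 now has three neighbours: its own hydrogen, C5 and B8. C5 also has three: C1, the former H8 and the quaternary carbon. As drawn, B8 and H8 stand on the same side of the double bond, and B8 and the quaternary carbon stand on opposite sides of it.

What stays as it was? B8 again has three bonds, now to its two methyl groups and to C1. The cyclopropyl ring and the two methyl groups on the quaternary carbon are drawn alike on both sides of the arrow.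

Energies are electronic, at B3LYP-D3(BJ)/def2-SVP in the gas phase, counted from the complex of the two partners; how far a bond has come means the share made of its change in Wiberg bond order between the path's two ends. The barrier comes to 4.8 kcal/mol, the reaction energy to -48.1 kcal/mol. The saddle point in numbers: C1-B8 1.78 Å (bond order 0.54), C5-H8 1.94 Å (bond order 0.09) and B8-H8 1.24 Å (bond order 0.80).

The 92 steps of its class, computed alike, have a median of 28% for how far the three forming and breaking bonds have come at the saddle point, and eight of ten lie between 21% and 34%; here it is 25% on the mean: this step lies inside that span. Cut in two at their median reaction energy, -48.9 kcal/mol, these steps part so: the more downhill half has its saddle points at a median of 26%, the other half at 29%: 3 points apart, the more downhill half the less far along, but step by step the tie is weak (a correlation of +0.27 between reaction energy and progress; under +0.50): in this class the two halves do not part clearly; this step is of the less downhill half. Three classes computed alike, in the order of their median reaction energies, each with that median and with the median of how far the bonds have come at its saddle points: this step's class, 92 steps: -48.9 kcal/mol, 28%; a concerted [3,3] rearrangement of an O-allylic thiono compound to the S-allylic thiolo compound, 205 steps: -11.7 kcal/mol, 42%; a [1,7]-sigmatropic hydrogen shift, 381 steps: -0.7 kcal/mol, 50%. On a next step of this step's class allow for 7 points to either side of the class's median: eight of ten or more of its steps lie within that.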